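`C[C:2]#[N+:4][O-:8].FC(F)[C:3](C1CC1)=[O:7]`

Two bonds have to be made here, C2-O7 and O8-C3, and the drawing shows none that has to be broken outright: `C[C:2]#[N+:4][O-:8].FC(F)[C:3](C1CC1)=[O:7]>>C[C:2]1=[N:4][O:8][C@:3](C(F)F)(C2CC2)[O:7]1`. The step drawn here, read from left to right, is a 1,3-dipolar cycloaddition of a nitrile oxide to a carbonyl group.

On the left stands the nitrile oxide `C[C:2]#[N+:4][O-:8]`: C2 carries a methyl group and is triple-bonded to N4, N4 has the formal plus charge, and O8 on N4 has the formal minus charge. Its partner is the ketone `[O:7]=[C:3](C(F)F)C1CC1`, where C3 carries a difluoromethyl group and a cyclopropyl ring and is double-bonded to O7. Read across, the carbon end of the nitrile oxide bonds to the ketone oxygen, and the oxygen end of the nitrile oxide bonds to the ketone carbon.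

On the right, `C[C:2]1=[N:4][O:8][C@:3](C(F)F)(C2CC2)[O:7]1` is a ring of five atoms: C2, N4, O8, C3 and O7, in that order round the ring. C2 keeps its methyl group, and C3 keeps its difluoromethyl group and its cyclopropyl ring. C3 now holds the two ring oxygens, O7 and O8, plus those two carbon groups, and the drawing gives it a defined configuration. In the same step, C2-N4 drops to a double bond and O7-C3 drops to a single bond. The formal charges on N4 and O8 are gone in the drawn ring.

For anyone planning this ring, the numbers come next. Throughout, energies are given in electronic energy at B3LYP-D3(BJ)/def2-SVP in the gas phase and a barrier is counted from the complex of the two partners, unless something else is named. For the bonds, bond orders are Wiberg bond orders in the IAO basis.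

Take the two new bonds, C2-O7 and O8-C3: 3% of the way along the stretch of the path in which the bonds change, the electronic energy at B3LYP-D3(BJ)/def2-SVP in the gas phase lies 7.3 kcal/mol above the complex of the two partners; C2-O7 measures 2.40 Å (bond order 0.04), O8-C3 measures 2.38 Å (0.09).

Where on the stretch does the transition state lie? The transition state comes at 41% of the stretch of the path in which the bonds change. How far have the two forming bonds come there? The two forming bonds have made 30% of their change in bond order at the transition state, on average: by that measure (under 40% early, over 60% late) it is early; where it lies on the way, in per cent of the stretch, is another measure. How high is that transition state? The calculation gives a 15.7 kcal/mol barrier in electronic energy above the complex of the two partners at B3LYP-D3(BJ)/def2-SVP in the gas phase. Beside it stands a 15.9 kcal/mol barrier in electronic energy above the complex of the two partners at ωB97M-V/def2-TZVP//B3LYP-D3(BJ)/def2-SVP in the gas phase. The path has a single stage.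

How long are C2-O7 and O8-C3 towards the close of the stretch, and where does the energy stand? 98% of the way along the stretch of the path in which the bonds change, the electronic energy at B3LYP-D3(BJ)/def2-SVP in the gas phase lies 19.0 kcal/mol below the complex of the two partners; C2-O7 measures 1.40 Å (bond order 0.99), O8-C3 measures 1.54 Å (0.86). At 98% of that stretch the path is not yet at its end: the energy there lies 5.7 kcal/mol above the minimum at the product end of the path. The step comes out at a -24.7 kcal/mol reaction energy in electronic energy between the minima at the two ends of the path at B3LYP-D3(BJ)/def2-SVP in the gas phase. This step's reaction energy is better taken from ωB97M-V/def2-TZVP, which on the same geometries gives -33.4 kcal/mol.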